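`OC/[CH:7]=[CH:8]/[CH:2]=[CH:5]/CCCC[CH:3]=[CH2:6]`

A hydroxymethyl group sits on C7, at one end of a chain of four carbons, C7, C8, C2 and C5, that carries two double bonds. C5, the other end, bears a tether of four methylene groups. The tether ends at C3, which is double-bonded to the methylene end C6. The reaction as drawn is `OC/[CH:7]=[CH:8]/[CH:2]=[CH:5]/CCCC[CH:3]=[CH2:6]>>OC[C@@H:7]1[CH2:6][C@H:3]2CCCC[C@@H:5]2[CH:2]=[CH:8]1`.

Which bonds have to change? Two bonds form, C5-C3 and C7-C6. C2-C8 rises to a double bond, and C5-C2 drops to a single bond, as do C8-C7 and C3-C6. The product as drawn holds two fused six-membered rings. As drawn, from left to right, this step is an intramolecular Diels-Alder reaction. The calculation locates a saddle point with a trans ring fusion.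

How high is that saddle point, and can one number describe it? Unless something else is named, an energy here is an electronic energy at ωB97M-V/def2-TZVP on geometries from B3LYP-D3(BJ)/def2-SVP in the gas phase and a barrier is counted from the reactant at its lowest located minimum. On that footing the step has a barrier that comes to 26.2 kcal/mol in electronic energy above the reactant at its lowest located minimum at ωB97M-V/def2-TZVP//B3LYP-D3(BJ)/def2-SVP in the gas phase.

What becomes of the barrier when the kind of energy changes? With zero-point energy included, the step shows a barrier that comes to 27.3 kcal/mol in electronic energy with zero-point energy above the reactant at its lowest located minimum at ωB97M-V/def2-TZVP//B3LYP-D3(BJ)/def2-SVP in the gas phase. The enthalpy counterpart is a barrier that comes to 25.7 kcal/mol in enthalpy above the reactant at its lowest located minimum at ωB97M-V/def2-TZVP//B3LYP-D3(BJ)/def2-SVP in the gas phase. Free energy in its harmonic form brings a barrier that comes to 31.1 kcal/mol in free energy (harmonic, 1 atm) above the reactant at its lowest located minimum at ωB97M-V/def2-TZVP//B3LYP-D3(BJ)/def2-SVP in the gas phase. The treatment of the low modes is a further choice, and here the step shows a barrier that comes to 29.8 kcal/mol in free energy (low modes after Grimme, 1 atm) above the reactant at its lowest located minimum at ωB97M-V/def2-TZVP//B3LYP-D3(BJ)/def2-SVP in the gas phase.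

A free energy also carries a standard state, which names the pressure of a gas or the concentration of a dissolved species to which that free energy refers. At the other standard state, the harmonic form brings a barrier that comes to 31.1 kcal/mol in free energy (harmonic, 1 M) above the reactant at its lowest located minimum at ωB97M-V/def2-TZVP//B3LYP-D3(BJ)/def2-SVP in the gas phase. The treatment of the low modes there brings a barrier that comes to 29.8 kcal/mol in free energy (low modes after Grimme, 1 M) above the reactant at its lowest located minimum at ωB97M-V/def2-TZVP//B3LYP-D3(BJ)/def2-SVP in the gas phase.

What happens when the geometries stay and the method of the energy changes? One set of structures, the saddle point and the minima on both sides as optimised at B3LYP-D3(BJ)/def2-SVP, gives a barrier in electronic energy above the reactant at its lowest located minimum in the gas phase of 20.0 kcal/mol at B3LYP-D3(BJ)/def2-SVP, 20.4 kcal/mol at B3LYP-D3(BJ)/6-31G(d), 25.6 kcal/mol at M06-2X/def2-TZVP, 23.5 kcal/mol at ωB97X-D/def2-SVP and 26.2 kcal/mol at ωB97M-V/def2-TZVP.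

Each of these levels can also be set against the one that produced the geometries. One case keeps the functional and changes the basis set: with B3LYP-D3(BJ)/def2-SVP as the reference, B3LYP-D3(BJ)/6-31G(d)//B3LYP-D3(BJ)/def2-SVP moves the barrier, counted from the reactant at its lowest located minimum, by no more than 0.4 kcal/mol, in electronic energy in the gas phase: the two values count as about the same. Another changes the functional alone: with B3LYP-D3(BJ)/def2-SVP as the reference, ωB97X-D/def2-SVP//B3LYP-D3(BJ)/def2-SVP gives a barrier, counted from the reactant at its lowest located minimum, that is 3.5 kcal/mol higher, in electronic energy in the gas phase. A third changes the functional and the basis set: with B3LYP-D3(BJ)/def2-SVP as the reference, M06-2X/def2-TZVP//B3LYP-D3(BJ)/def2-SVP gives a barrier, counted from the reactant at its lowest located minimum, that is 5.6 kcal/mol higher, in electronic energy in the gas phase.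

Where does the step lead, once the open chain has become the two fused rings?

The path has a -43.5 kcal/mol reaction energy in electronic energy between the minima at the two ends of the path at B3LYP-D3(BJ)/def2-SVP in the gas phase.

The path has a -45.5 kcal/mol reaction energy in electronic energy between the minima at the two ends of the path at ωB97M-V/def2-TZVP//B3LYP-D3(BJ)/def2-SVP in the gas phase.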